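`C[C:8]#[N+:5][O-:3].O=[N+]([O-])/[CH:4]=[CH:6]/C1CC1`

Two bonds have to be made, C8-C4 and O3-C6, and each joins one molecule to the other; in the same step C8-N5 drops to a double bond and C4-C6 drops to a single bond. No bond of the drawn structures is broken outright. The whole reaction is `C[C:8]#[N+:5][O-:3].O=[N+]([O-])/[CH:4]=[CH:6]/C1CC1>>C[C:8]1=[N:5][O:3][C@@H:6](C2CC2)[C@@H:4]1[N+](=O)[O-]`.

One of the two molecules is acetonitrile oxide, `C[C:8]#[N+:5][O-:3]`. Its reacting atoms form a chain of three, C8, N5 and O3, with a triple bond between C8 and N5, a formal positive charge on N5 and a formal negative charge on O3. C8 carries a methyl group, the one substituent of this molecule.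

The other molecule, `O=[N+]([O-])/[CH:4]=[CH:6]/C1CC1`, is a nitroalkene drawn as the (E) isomer. C4 and C6 are its two alkene carbons, and each bears one hydrogen. C4 carries the nitro group, attached through its nitrogen. C6 carries a cyclopropyl group, a three-membered carbon ring attached through one of its carbons.

The product, `C[C:8]1=[N:5][O:3][C@@H:6](C2CC2)[C@@H:4]1[N+](=O)[O-]`, is an isoxazoline, a ring of five atoms in which one oxygen and one nitrogen are neighbours. Read round the ring, the sequence is C8, N5, O3, C6, C4, and back to C8. The methyl group stays on C8. The nitro group stands on C4, the ring carbon next to C8, and the cyclopropyl group stands on C6, the ring carbon next to O3. The formal charges on N5 and O3 are absent from the drawn product, while the nitro group keeps its own. C4 and C6 each keep their hydrogen and are drawn as stereocentres. The bonds within the nitro group and within the cyclopropyl ring are drawn unchanged.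

For this reaction's class there is a card, counted over 40 reactions that we computed ourselves; as drawn, each is a 1,3-dipolar cycloaddition of a nitrile oxide to an alkene, and each has a path that joins its two ends; all of them pair a nitrile oxide with an (E)-1,2-disubstituted alkene, come from parent structures in which the group on the nitrile oxide's carbon and the (E) group on the beta carbon of the nitroalkene are varied, and have 10 to 12 non-hydrogen atoms in all. A barrier counts from the separated molecules; all energies are electronic, at ωB97M-V/def2-TZVP//B3LYP-D3(BJ)/def2-SVP in the gas phase. The card's median barrier is 12.3 kcal/mol, and eight of ten of its barriers lie between 8.7 kcal/mol and 15.9 kcal/mol. How far such an estimate carries, the members show: left out in turn and given the median of the others, they are missed by 3.2 kcal/mol on the mean; for 22% of them the estimate lies within two kcal/mol. Made without this reaction, the estimate is 12.8 kcal/mol. Calculated, the barrier is 10.9 kcal/mol. Against the card's middle eight tenths this barrier lies inside the span. The estimate missed by 1.9 kcal/mol, too high; that is smaller than the card's mean error of 3.2 kcal/mol. At the saddle point, for C8-C4 eight of ten of the card's reactions have 2.09 Å to 2.25 Å, the card estimates 2.19 Å, and the calculation gives 2.21 Å; for O3-C6 eight of ten of the card's reactions have 2.24 Å to 2.38 Å, the card estimates 2.31 Å, and the calculation gives 2.19 Å. Judged by how far the bond changes have come, the transition state is early.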